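Begin with me at the reactant end of the path, where every bond stands as drawn: `C[CH3:9].[H]/[N:7]=[N+:8](/C(=C)C)[C-:4]=C>>C=C(C)[N:8]([C:4](=C)[CH2:9]C)[NH2:7]`. What are you looking at? On the left sits ethane, `C[CH3:9]`, and you keep your eye on C9 and on H9, one of its hydrogens. Its partner is `[H]/[N:7]=[N+:8](/C(=C)C)[C-:4]=C`. Read that one from the middle outward. N8 carries the positive charge, and its neighbours are N7, by a double bond, C4 and an isopropenyl group. N7 bears one hydrogen. C4 carries the negative charge and is doubly bonded to a methylene end.

Now go across to the right side and compare. C9 sits on C4, and C4 keeps its double bond to the methylene end. The former H9 sits on N7, which now carries two hydrogens. Both charges are gone.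

What must change, then? The C9-C4 bond forms. The N7-H9 bond forms. The C9-H9 bond breaks. The N8-N7 bond drops to a single bond. Put in words, a carbon-hydrogen bond of ethane is split across N7 and C4, the two atoms on either side of N8.

That leaves you with open questions. How high is the barrier? Where on the path does the transition state lie? How many stages does the path run in? And do the bonds change together or one after the other?

Two conventions come in here. The level is B3LYP-D3(BJ)/def2-SVP in the gas phase and the energies are given in electronic energy, unless something else is named; a barrier is counted from the complex of the two partners. Bond orders are Wiberg bond orders in the IAO basis.

Now walk the path. Take a point close to its start. What is there to look at? Three distances: C4 from C9, H9 from N7, and H9 from its own carbon. At 2% of the stretch of the path in which the bonds change the electronic energy at B3LYP-D3(BJ)/def2-SVP in the gas phase is 11.1 kcal/mol above the complex of the two partners, with C9-C4 at 2.63 Å (bond order 0.04), N7-H9 at 1.91 Å (0.06), C9-H9 at 1.09 Å (0.90).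

Walk on to the top of the climb. Where does it lie? The transition state lies at 42% of the stretch of the path in which the bonds change. How high is it? The saddle point carries a barrier in electronic energy above the complex of the two partners at B3LYP-D3(BJ)/def2-SVP in the gas phase that comes to 29.1 kcal/mol. Right beside it stands a barrier in electronic energy above the complex of the two partners at ωB97M-V/def2-TZVP//B3LYP-D3(BJ)/def2-SVP in the gas phase that comes to 30.2 kcal/mol. How far have the bonds come there? Judged by how far the bond changes have come, the transition state is central.

Now the question of sequence, bond by bond. C9-C4 is half changed at 50% of the stretch of the path in which the bonds change; N7-H9 is half changed at 44% of that stretch; C9-H9 is half changed at 43% of that stretch. And the number of stages? The path runs in one stage.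

Step past the top and look at H9 once more. Which of the two atoms, C9 or N7, holds it closer? At 50% of the stretch of the path in which the bonds change the electronic energy at B3LYP-D3(BJ)/def2-SVP in the gas phase is 23.3 kcal/mol above the complex of the two partners, with C9-C4 at 2.29 Å (bond order 0.51), N7-H9 at 1.17 Å (0.66), C9-H9 at 1.56 Å (0.26). The point at 50% of that stretch is not the path's end: its energy stands 77.6 kcal/mol above the minimum at the product end of the path. The step as a whole has a reaction energy in electronic energy between the minima at the two ends of the path at B3LYP-D3(BJ)/def2-SVP in the gas phase that comes to -54.3 kcal/mol.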